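Start with the bonds that have to be made and broken in `CC(C)(C)[C:6]#[N+:3][CH-:1][C:2](C)=[CH2:4]>>CC(C)(C)[C:6]1=[N:3][CH:1]=[C:2](C)[CH2:4]1`: C6-C4 has to be made, and no atom has to part from another outright. The step drawn here, read from left to right, is a 1,5-electrocyclisation of a C-vinyl nitrile ylide.

What do you have on the left? You have an open chain of five heavy atoms, running from C6 through N3, C1 and C2 to C4, and it carries formal charges: the plus stands on N3 and the minus on C1. C6 is one end of the chain. It is joined to N3 by a triple bond and carries a tert-butyl group. C4 is the other end, a methylene carbon double-bonded to C2. C2 carries a methyl group, and C1 carries one hydrogen.

What do you have on the right? You have a neutral five-membered ring with one nitrogen in it, and the two ends of the chain are now bonded to each other. So how does the drawing change? The new bond C6-C4 closes the ring. C6-N3 drops to a double bond. C2-C4 drops to a single bond. C1-C2 rises to a double bond. And the formal charges? The plus on N3 and the minus on C1 are both gone from the product as drawn.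

In this class one molecule becomes another; the two reaction energies told here are taken between the reactant and the product, each at its lowest located minimum, as the product side's energy less the reactant side's; a single level serves throughout, B3LYP-D3(BJ)/def2-SVP in the gas phase, for geometries and harmonic frequencies too. For this step the calculation gives a reaction energy of -40.1 kcal/mol in electronic energy and of -38.3 kcal/mol with zero-point energy: its correction is +1.8 kcal/mol. Every vibration keeps some energy even at absolute zero, its zero-point energy; the number of molecules stays the same, so no free motion is traded for vibration: the correction comes from vibrations that have grown stiffer or softer. Whatever the class, over 14,077 computed steps in which one molecule becomes another, the largest with 26 non-hydrogen atoms, around a median of 0.0 kcal/mol, four in five of the corrections lie from -0.9 kcal/mol to +1.8 kcal/mol; for any such step of a class not counted here the electronic reaction energy stands as the estimate; margin 1.8 kcal/mol. Among 99 counted steps of this class the median correction is +1.9 kcal/mol; +1.6 kcal/mol to +2.1 kcal/mol holds four in five; the step told here stands inside that range. On a further step of the class the estimate of the reaction energy with zero-point energy is its electronic reaction energy plus 1.9 kcal/mol, give or take 0.3 kcal/mol, that range's farthest reach from its median; it is the correction's spread that the margin measures: how accurate the reaction energy is at this level is another matter. This step by the coarser rule: -40.1 kcal/mol unchanged, against -38.3 kcal/mol from the calculation, a gap of 1.8 kcal/mol, inside that rule's margin of 1.8 kcal/mol. The class's rule on this step: -40.1 kcal/mol plus 1.9 kcal/mol gives -38.2 kcal/mol, 0.1 kcal/mol from the computed -38.3 kcal/mol, inside the class's margin of 0.3 kcal/mol; on this step the class's rule is the closer of the two. With the geometries unchanged, a better level, ωB97M-V/def2-TZVP, gives this step an electronic reaction energy of -48.7 kcal/mol.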